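Notes to self on one ring opening, two members. As drawn, the methoxymethyl member `COC[C@H:5]1[C:2](=O)[CH:1]=[C:3]1c1ccccc1` and the trifluoromethyl member `O=[C:2]1[CH:1]=[C:3](c2ccccc2)[C@@H:5]1C(F)(F)F` share a four-membered ring of C1, C2, C3 and C5. C2 carries the carbonyl oxygen, C3 carries the phenyl group and a double bond to C1, and C5 carries a hydrogen and the group that varies. C2-C5 breaks, C3-C5 rises to a double bond, C1-C3 drops to a single bond and C2-C1 rises to a double bond. The open ketenes are `COC/[CH:5]=[C:3](\[CH:1]=[C:2]=O)c1ccccc1` and `O=[C:2]=[CH:1]/[C:3](=[CH:5]\C(F)(F)F)c1ccccc1`. The one change therefore stands directly on C5, an atom that loses a bond.

One would expect a group on C5 to act directly on the breaking bond. The forecaster reasoned that both members would turn this group inward, toward the forming ketene. It reasoned that the trifluoromethyl group would be a strong acceptor and would draw on the electron density of the breaking bond through its low-lying carbon-fluorine antibonding orbitals. The forecaster thought the fluorines would also weaken the ring bond. The forecaster pictured the methoxymethyl group as an alkyl-like weak donor that would gain nothing electronically on turning inward. The forecaster concluded that the trifluoromethyl member would have the lower barrier, and it guessed the size of the gap as well.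

Unless something else is named, an energy here is an electronic energy at ωB97M-V/def2-TZVP on geometries from B3LYP-D3(BJ)/def2-SVP in the gas phase, and a barrier is counted from the reactant at its lowest located minimum. For the two barriers side by side, the blind forecast that the trifluoromethyl member would have the lower barrier holds: the barrier in electronic energy above the reactant at its lowest located minimum at ωB97M-V/def2-TZVP//B3LYP-D3(BJ)/def2-SVP in the gas phase for the trifluoromethyl member, 27.1 kcal/mol, is lower than that for the methoxymethyl member, 29.2 kcal/mol. The blind forecast of 3.0 kcal/mol for the gap by which the trifluoromethyl member would lie below the other, both barriers taken in electronic energy above the reactant at its lowest located minimum at ωB97M-V/def2-TZVP//B3LYP-D3(BJ)/def2-SVP in the gas phase, came out 0.9 kcal/mol too large, which counts as a hit. In the calculation, the barrier in electronic energy above the reactant at its lowest located minimum at ωB97M-V/def2-TZVP//B3LYP-D3(BJ)/def2-SVP in the gas phase of the methoxymethyl member lies 2.1 kcal/mol above that of the trifluoromethyl member. The geometry step has its own energies too: the barrier in electronic energy above the reactant at its lowest located minimum at B3LYP-D3(BJ)/def2-SVP in the gas phase for the methoxymethyl member, 27.5 kcal/mol, is higher than that for the trifluoromethyl member, 25.3 kcal/mol.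

Now the two saddle points. How far along is each one? For bond progress, the bond orders are of Wiberg's kind, in the IAO basis, at B3LYP-D3(BJ)/def2-SVP. The transition state of the methoxymethyl member is central, while the transition state of the trifluoromethyl member is late.

Past the saddle point, each member comes to its open ketene. For that end point, the reaction energy in electronic energy between the separate, relaxed molecules of the two sides at ωB97M-V/def2-TZVP//B3LYP-D3(BJ)/def2-SVP in the gas phase for the trifluoromethyl member, 1.0 kcal/mol, is lower than that for the methoxymethyl member, 4.0 kcal/mol.

Back to the bond on the carbon that bears the changed group, C2-C5. In the optimised structures, C2-C5 at the transition state of the trifluoromethyl member, 2.21 Å, is longer than that bond at the transition state of the methoxymethyl member, 2.14 Å. Does the C2-C5 distance at the transition state go along with the barrier here?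

In this pair the lower barrier in electronic energy above the reactant at its lowest located minimum at ωB97M-V/def2-TZVP//B3LYP-D3(BJ)/def2-SVP in the gas phase goes with the longer C2-C5 distance at the transition state.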